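`CC[C:8](=[C:9]=[O:1])[C:6](C)=[O:3].FC(F)(F)[CH:5]=[O:7]>>CC[C:8]1=[C:6](C)[O:3][C@@H:5](C(F)(F)F)[O:7][C:9]1=[O:1]`

`C[C:6](=[O:3])[C:8](C1CCC1)=[C:9]=[O:1].FC(F)(F)[CH:5]=[O:7]>>C[C:6]1=[C:8](C2CCC2)[C:9](=[O:1])[O:7][C@@H:5](C(F)(F)F)[O:3]1`

The two reactions shown share their class: either one, taken from left to right as drawn, is a [4+2] cycloaddition of an alpha-oxoketene with a carbonyl compound to a 1,3-dioxin-4-one.

The one change between the two reactions is the group on C8: an ethyl group in the ethyl member, a cyclobutyl ring in the cyclobutyl member. On the left-hand side of each reaction stand two molecules. One is an alpha-oxoketene in which C8 carries that group, the ketene carbon C9 with its oxygen O1, and the carbonyl carbon C6 with its oxygen O3 and a methyl group. The other, common to both members, is trifluoroacetaldehyde, with the carbonyl carbon C5, its oxygen O7, and a trifluoromethyl group on C5. On the right-hand side stands one molecule with a six-membered ring. That ring runs through O3, C5, O7, C9, C8 and C6.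

Two bonds are new on the right-hand side: O3-C5 and C9-O7. No bond breaks. O3-C6 drops to a single bond, C8-C9 drops to a single bond, C5-O7 drops to a single bond, and C6-C8 rises to a double bond.

The varied group sits on C8 on both sides, and C8 is itself an atom whose bonds change, through C6-C8 and C8-C9. On the right-hand side C8 is a ring atom directly bonded to C9, an end of the new bond C9-O7, and it reaches O3, an end of the new bond O3-C5, through C6.

What is compared throughout is the reaction energy at B3LYP-D3(BJ)/def2-SVP in the gas phase; the same structures, optimised at B3LYP-D3(BJ)/def2-SVP, are used for both kinds of energy, and the harmonic frequencies come from that level; lower means further towards the negative; at 1.0 kcal/mol or less apart, two reaction energies are too close to call; either member's reaction energy is a difference between the separate, relaxed molecules of the two sides: right-hand side less left-hand side; the conditions behind a free energy are an ideal gas at 1 atm for each molecule, and 298.15 K; two molecules end as one in both reactions: translation and rotation are given up for vibration, a loss of entropy that the free energy counts and the electronic energy does not.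

For the reaction energy in electronic energy the calculation returns -36.5 kcal/mol for the ethyl member and -36.0 kcal/mol for the cyclobutyl member; with a difference of 0.5 kcal/mol no lower member is named.

The ethyl member's reaction energy in free energy amounts to -17.1 kcal/mol, the cyclobutyl member's to -16.0 kcal/mol: the ethyl member is lower in reaction energy by 1.1 kcal/mol.

The cyclobutyl member's reaction energy less the ethyl member's equals the energy of an exchange on paper, in which the cyclobutyl member's reaction runs forwards and the ethyl member's backwards.

The ethyl member's reaction energy shifts by +19.4 kcal/mol between electronic energy and free energy; the cyclobutyl member's shifts by +20.0 kcal/mol; that takes the difference from +0.5 kcal/mol to +1.1 kcal/mol: a change of 0.6 kcal/mol.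

From 468 reactions of this class 824 pairs were formed and counted: this change of the kind of energy shifts a reaction energy by 19.7 kcal/mol and the difference within a pair by 0.4 kcal/mol, median sizes; in eight pairs out of ten the difference changes by at most 0.8 kcal/mol; a lower member is named in electronic energy in 551 pairs; in free energy that member stays lower in 498, gives way in 3, and the call is too close in 50; the pairs counted for the class include this pair.

If a further pair from the class is to be judged, the difference in free energy can be put equal to the one in electronic energy, a rule that is off by 0.8 kcal/mol or less eight times out of ten; of the 551 ranked pairs the ranking survives in 498; a difference changes by 0.4 kcal/mol in the median, a reaction energy on its own shifts by 19.7 kcal/mol: at least twice as much; the 0.8 kcal/mol reflects how the differences scatter, not how accurate the harmonic treatment is.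

In this pair the difference changes by 0.6 kcal/mol, within the rule's 0.8 kcal/mol; in electronic energy no lower member can be named, while in free energy the ethyl member lies lower.

How often such an estimate holds was counted on some computed cases of the class; for further cases it may hold less often.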